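`CCO[C:2]1=[C:4](Cl)[CH2:5][S:6](=O)(=O)[CH2:1]1`

Ethoxy on C2, chlorine on C4: these two carbons carry the ring double bond, and each has a methylene carbon next to it, C1 beside C2 and C5 beside C4, with both methylene carbons bonded to the sulfonyl sulfur S6. The step as drawn: `CCO[C:2]1=[C:4](Cl)[CH2:5][S:6](=O)(=O)[CH2:1]1>>CCO[C:2]([C:4](Cl)=[CH2:5])=[CH2:1].O=[S:6]=O`. The step drawn here, read from left to right, is a cheletropic loss of sulfur dioxide from a 3-sulfolene to a diene.

The left side is one molecule, `CCOC1=C(Cl)CS(=O)(=O)C1`. Its ring has five members, four carbons and one sulfur, and the sulfur carries two oxygens. The right side is two molecules: the open-chain diene `CCO[C:2]([C:4](Cl)=[CH2:5])=[CH2:1]` and sulfur dioxide, `O=[S:6]=O`. Two bonds break, C5-S6 and C1-S6, and S6 departs with just its two oxygens. No pair of atoms that was apart on the left is newly bonded on the right; what is new on the product side sits in the bonds already present between carbons. C5-C4 rises to a double bond, and C2-C1 rises to a double bond. Both substituents end on the inner carbons of the diene, while C1 and C5 are its two ends. Between those inner carbons, C4-C2 drops to a single bond.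

A single level serves throughout, B3LYP-D3(BJ)/def2-SVP in the gas phase, for geometries and harmonic frequencies too; throughout this class one molecule becomes two; each reaction energy is the difference between the separate, relaxed molecules of the two sides: what the product side has, less what the reactant side has. In electronic energy the reaction energy is 3.4 kcal/mol, with zero-point energy -0.3 kcal/mol: this step's correction comes to -3.7 kcal/mol. Zero-point energy is what vibrations hold even at absolute zero; one molecule ends as two, so some vibrations have turned into free motion, and the product side holds less zero-point energy. Leaving the class aside and counting all 8,144 computed steps in which one molecule becomes two, none larger than 24 non-hydrogen atoms, the correction has a median of -3.8 kcal/mol, and four in five lie between -5.0 kcal/mol and -2.4 kcal/mol; for any such step of a class not counted here: take 3.8 kcal/mol off its electronic reaction energy; margin 1.4 kcal/mol. Counting this class alone, 493 steps give a median correction of -3.5 kcal/mol, four in five between -3.8 kcal/mol and -3.2 kcal/mol; this step's own correction lies inside that range. The reaction energy with zero-point energy of a further step of this class is estimated by its electronic reaction energy less 3.5 kcal/mol, the margin being 0.3 kcal/mol, as far as that range reaches from the median; both margins are on the correction between the two kinds of energy, neither on the level's own error. Worked on this step, the rule by the count of molecules gives -0.4 kcal/mol; computed: -0.3 kcal/mol; 0.1 kcal/mol apart, inside the count's margin of 1.4 kcal/mol. With the class's median instead, 3.4 kcal/mol less 3.5 kcal/mol makes -0.1 kcal/mol, 0.2 kcal/mol away from the computed -0.3 kcal/mol, inside the class's margin of 0.3 kcal/mol; here the coarser rule comes nearer. B3LYP-D3(BJ)/def2-SVP puts this step's electronic reaction energy too low: on the same geometries ωB97M-V/def2-TZVP gives +12.7 kcal/mol. With zero-point energy that makes +9.0 kcal/mol, which is uphill, not downhill.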